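The first glance at `C/[N+:9]([CH2-:6])=[CH:2]/C.C/[CH:3]=[CH:8]\OC(F)(F)F>>C[N:9]1[CH2:6][C@@H:3](C)[C@@H:8](OC(F)(F)F)[C@H:2]1C` falls on N9, flanked by the two carbon ends C6 and C2. C6 is a methylene end, C2 carries a methyl group, and N9 carries a methyl group as well. On the other partner, C3 bears a methyl group and C8 bears the trifluoromethoxy group through oxygen.

As drawn, from left to right, this step is a 1,3-dipolar cycloaddition of an azomethine ylide to an alkene.

Partner A is `[CH2-:6]/[N+:9](C)=[CH:2]\C`, which bears C2, C6 and N9, and partner B is `C/[CH:3]=[CH:8]\OC(F)(F)F`, which bears C3 and C8.

As drawn, C2-C8 and C6-C3 form, while C8-C3 and C2-N9 each drop to a single bond, so a ring of five atoms closes through N9.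

The forecaster reasoned that the unsubstituted end C6 would be the more nucleophilic carbon. The forecaster expected the methyl-bearing end C2 to be more electrophilic and harder to reach. The forecaster judged the trifluoromethoxy group to be a weak donor through oxygen and a strong inductive withdrawer, and it reasoned that the alkene would be only weakly polarized. The two new bonds should then develop fairly evenly, with C6-C3 the shorter and C2-C8 the longer at the transition state. The forecaster thought the alkene a poor electron acceptor and the ylide only modestly substituted, and it judged the electronic match mediocre. Such a match should give a barrier above that of a strongly activated alkene. Both forming bonds should still be long, and the geometry should stand much closer to the separated partners than to the finished ring. The forecaster concluded that the transition state would be early.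

The calculation starts from the same two partners and follows them to the ring. In the calculation, the path runs in one stage. The geometry of the saddle point comes next, one forming bond at a time. The optimised structure has C2-C8 at 2.51 Å at the transition state. The forecast of 2.40 Å for C2-C8 came out 0.11 Å too short, which counts as a hit. The second new bond appears in the same structure as C6-C3 at 2.40 Å. The forecast of 2.25 Å for C6-C3 came out 0.15 Å too short, which counts as a hit. In the finished ring, the same two bonds stand as C2-C8 at 1.56 Å at the product end of the path and C6-C3 at 1.55 Å.

Lengths alone leave open how far the electrons have moved, and the bond orders speak to that. By bond order is meant the Wiberg bond order in the IAO basis, by charge the IAO charge, at B3LYP-D3(BJ)/def2-SVP. For the new bonds, the bond order of C2-C8 at the transition state, 0.25, and that of C6-C3, 0.29, are about the same. The bonds inside the partners appear as C2-N9 with a bond order of 1.31 at the transition state, C6-N9 with a bond order of 1.30 and C8-C3 with a bond order of 1.59. C2-C8 stands at 24% of its change in bond order, and C6-C3 stands at 27% of its change in bond order. At the transition state, C6-C3 and C2-C8 are about equally far along, with a synchronicity of 0.94 at the transition state. The two forming bonds have made 26% of their change in bond order on average at the transition state. On the look of the saddle point, the blind forecast that the transition state would be early holds: the transition state is early.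

The frontier orbitals of the two partners are the next thing to read. Partner A offers the HOMO of partner A at -4.1 eV at B3LYP-D3(BJ)/def2-SVP, and partner B offers the HOMO of partner B at -7.0 eV at B3LYP-D3(BJ)/def2-SVP. The gap from the HOMO of partner A to the LUMO of partner B at B3LYP-D3(BJ)/def2-SVP, 4.3 eV, is smaller than the gap from the HOMO of partner B to the LUMO of partner A at B3LYP-D3(BJ)/def2-SVP, 7.2 eV.

The question now turns to energies. For these, here the level is ωB97X-D/def2-TZVP//B3LYP-D3(BJ)/def2-SVP in the gas phase, energies are told in free energy (low modes after Grimme, 1 atm) and a barrier is measured from the complex of the two partners, save where something else is named. Reaching the saddle point means bending both partners out of their resting shapes. The electronic distortion energy of partner A at B3LYP-D3(BJ)/def2-SVP in the gas phase, 8.2 kcal/mol, and that of partner B, 7.6 kcal/mol, are about the same. Set against that cost stands an electronic interaction energy of -17.5 kcal/mol between the two distorted partners at the transition state at B3LYP-D3(BJ)/def2-SVP in the gas phase. Over the whole step, from the complex to the ring, the calculation arrives at a reaction energy of -52.6 kcal/mol between the minima at the two ends of the path, in free energy (low modes after Grimme, 1 atm) at ωB97X-D/def2-TZVP//B3LYP-D3(BJ)/def2-SVP in the gas phase. What remains is the climb itself, with a barrier that comes to 12.1 kcal/mol above the complex of the two partners, in free energy (low modes after Grimme, 1 atm) at ωB97X-D/def2-TZVP//B3LYP-D3(BJ)/def2-SVP in the gas phase. The blind forecast of 18.0 kcal/mol for the barrier in free energy (low modes after Grimme, 1 atm) above the complex of the two partners at ωB97X-D/def2-TZVP//B3LYP-D3(BJ)/def2-SVP in the gas phase came out 5.9 kcal/mol too high.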